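The reacting atoms of `C=C[N:7]=[N+:2]=[N-:3].C/[CH:1]=[CH:9]/CO>>C=C[N:7]1[N:2]=[N:3][C@@H:9](CO)[C@@H:1]1C` carry plain groups: a vinyl group sits on N7 at one end of the azide, N3 at the other end bears no substituent, and the alkene, drawn trans, has a methyl group on C1 and a hydroxymethyl group on C9. N7-C1 and N3-C9 are the new bonds, and the ring of the product holds N7, N2, N3, C9 and C1. C1-C9 drops to a single bond, and N7-N2 drops to a single bond. As drawn, from left to right, this step is a 1,3-dipolar cycloaddition of an azide to an alkene.

The forecaster judged the azide a modest dipole, and it judged the alkene neither a good acceptor nor a strong donor. The forecaster thought the vinyl group on N7 would help only a little. It reasoned that the electronic match would stay poor. The forecaster reasoned that the groups on C1 and C9 would add a cost near N7 and N3. It thought that bending the azide and pyramidalising both alkene carbons would be the main origin of the barrier. The forecaster reasoned that one pi bond of the azide and the alkene pi bond would give way to two new sigma bonds from nitrogen to carbon. It expected a clear release of energy, but it thought the five-membered ring with its two adjacent substituents would trim the gain.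

Here the level is ωB97M-V/def2-TZVP//B3LYP-D3(BJ)/def2-SVP in the gas phase, energies are told in electronic energy and a barrier is measured from the separated molecules, save where something else is named. The calculation gives a barrier of 19.6 kcal/mol in electronic energy above the separated molecules at ωB97M-V/def2-TZVP//B3LYP-D3(BJ)/def2-SVP in the gas phase. The blind forecast of 23.0 kcal/mol for the barrier in electronic energy above the separated molecules at ωB97M-V/def2-TZVP//B3LYP-D3(BJ)/def2-SVP in the gas phase proved 3.4 kcal/mol too high.

The count may start elsewhere, at the minimum that the two partners form on meeting. That choice gives a barrier of 23.8 kcal/mol in electronic energy above the complex of the two partners at ωB97M-V/def2-TZVP//B3LYP-D3(BJ)/def2-SVP in the gas phase. The gap between the two zeros also appears at the level of the geometries: counted from the complex of the two partners the barrier in electronic energy at B3LYP-D3(BJ)/def2-SVP in the gas phase is 6.0 kcal/mol higher than counted from the separated molecules. One caution: in a basis of this size each partner borrows the other's basis functions once the two are close, which lowers the complex and the transition state by a few kcal/mol against the separated molecules (basis-set superposition).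

The next thing to vary is the method and the basis, with the structures left untouched. With the saddle point and the minima on both sides kept as optimised at B3LYP-D3(BJ)/def2-SVP, the barrier in electronic energy above the separated molecules in the gas phase comes to 12.1 kcal/mol at B3LYP-D3(BJ)/def2-SVP, 17.6 kcal/mol at B3LYP/6-31G(d), 10.8 kcal/mol at B3LYP-D3(BJ)/6-31G(d) and 19.6 kcal/mol at ωB97M-V/def2-TZVP. Put as a shift, going from B3LYP-D3(BJ)/def2-SVP to B3LYP/6-31G(d)//B3LYP-D3(BJ)/def2-SVP, in electronic energy in the gas phase, raises the barrier, counted from the separated molecules, by 5.5 kcal/mol. Going from B3LYP-D3(BJ)/def2-SVP to B3LYP-D3(BJ)/6-31G(d)//B3LYP-D3(BJ)/def2-SVP, in electronic energy in the gas phase, lowers the barrier, counted from the separated molecules, by 1.3 kcal/mol.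

A continuum around the molecules is the last thing varied. With acetonitrile as the medium, going from the gas phase to a conductor-like polarizable continuum model of acetonitrile at B3LYP-D3(BJ)/def2-SVP, in electronic energy, raises the barrier, counted from the separated molecules, by 1.6 kcal/mol. Going from the gas phase to the SMD (solvation model based on density) continuum model of acetonitrile at B3LYP-D3(BJ)/def2-SVP, in electronic energy, moves the barrier, counted from the separated molecules, by 0.2 kcal/mol: the two values count as about the same. With toluene as the medium, going from the gas phase to a conductor-like polarizable continuum model of toluene at B3LYP-D3(BJ)/def2-SVP, in electronic energy, moves the barrier, counted from the separated molecules, by 1.0 kcal/mol: the two values count as about the same. Going from the gas phase to the SMD (solvation model based on density) continuum model of toluene at B3LYP-D3(BJ)/def2-SVP, in electronic energy, moves the barrier, counted from the separated molecules, by 0.6 kcal/mol: the two values count as about the same.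

The path ends in the triazoline ring closed. The step has a -28.8 kcal/mol reaction energy in electronic energy between the minima at the two ends of the path at ωB97M-V/def2-TZVP//B3LYP-D3(BJ)/def2-SVP in the gas phase. Its double-zeta counterpart is a -24.5 kcal/mol reaction energy in electronic energy between the minima at the two ends of the path at B3LYP-D3(BJ)/def2-SVP in the gas phase. The two sides, relaxed apart, show a -36.6 kcal/mol reaction energy in electronic energy between the separate, relaxed molecules of the two sides at ωB97M-V/def2-TZVP//B3LYP-D3(BJ)/def2-SVP in the gas phase. The blind forecast of -26.0 kcal/mol for the reaction energy in electronic energy between the separate, relaxed molecules of the two sides at ωB97M-V/def2-TZVP//B3LYP-D3(BJ)/def2-SVP in the gas phase proved 10.6 kcal/mol too high.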